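`Cl[C:8]#[N+:6][N-:5]c1ccccc1.N#Cc1cccc([C:9]#[CH:1])c1>>N#Cc1cccc(-[c:9]2[c:8](Cl)[n:6][n:5](-c3ccccc3)[cH:1]2)c1`

`Cl[C:8]#[N+:6][N-:5]c1ccccc1.COC(OC)[C:9]#[CH:1]>>COC(OC)[c:9]1[c:8](Cl)[n:6][n:5](-c2ccccc2)[cH:1]1`

The two reactions drawn here belong to one class: read from left to right, each is a 1,3-dipolar cycloaddition of a nitrile imine to an alkyne.

The single change between the two structures is the group on C9 of the alkyne. The 3-cyanophenyl member has a benzene ring there, with a cyano group meta to the ring carbon joined to C9; the dimethoxymethyl member has there a carbon that bears one hydrogen and two methoxy groups. This group stands directly on C9, a reacting atom. The cyano group of the 3-cyanophenyl member lies further off, on the ring. C1, the other alkyne carbon, bears a hydrogen in each member. The nitrile imine is the same molecule in both reactions: chlorine sits on C8, which is drawn triply bonded to the positively charged N6; N6 is joined to the negatively charged N5, and N5 bears a phenyl ring. Two bonds form in each reaction, C8-C9 and N5-C1, and none of the drawn bonds breaks. C8-N6 is drawn triple in the nitrile imine and double in the product; C9-C1 likewise goes from triple in the alkyne to double in the product. Each product is a pyrazole, a five-membered ring that runs C9, C8, N6, N5, C1 and back to C9. It carries chlorine on C8, the phenyl ring on N5, hydrogen on C1 and the varied group on C9.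

The zero of both barriers is the separated molecules; a gap is called only where it is larger than 1.0 kcal/mol; all barriers here are electronic energies in the gas phase; the energies at both levels rest on the geometries optimised at B3LYP-D3(BJ)/def2-SVP. At M06-2X/def2-TZVP one finds a barrier of 6.9 kcal/mol for the 3-cyanophenyl member and of 5.0 kcal/mol for the dimethoxymethyl member: the two lie 1.9 kcal/mol apart, and the dimethoxymethyl member has the lower barrier. For the 3-cyanophenyl member the barrier at ωB97M-V/def2-TZVP is 4.8 kcal/mol, for the dimethoxymethyl member it is 3.6 kcal/mol: the two lie 1.2 kcal/mol apart, and the dimethoxymethyl member has the lower barrier. Set against M06-2X/def2-TZVP, ωB97M-V/def2-TZVP moves the 3-cyanophenyl member's barrier by -2.1 kcal/mol and the dimethoxymethyl member's by -1.4 kcal/mol; the gap, the dimethoxymethyl member's barrier less the 3-cyanophenyl member's, goes from -1.9 kcal/mol to -1.2 kcal/mol: a move of 0.7 kcal/mol. Across 97 counted pairs of 120 reactions in this class, 1.6 kcal/mol is the median size of a barrier's move and 0.2 kcal/mol that of a gap's; eight of ten gaps move by 0.6 kcal/mol or less; among the 60 pairs with a called gap at M06-2X/def2-TZVP the order is the same at ωB97M-V/def2-TZVP for 56, the other way round for none and too close to call for 4; the count holds this pair too. For a further pair of this class, the gap at ωB97M-V/def2-TZVP is estimated as the gap at M06-2X/def2-TZVP, plus or minus 0.6 kcal/mol in eight cases of ten; against a gap's 0.2 kcal/mol, a barrier's own median move is 1.6 kcal/mol: twice as much or more; what is counted is how the change of level carries through a pair, not the error of either level. This pair's gap moves by 0.7 kcal/mol, beyond the 0.6 kcal/mol that eight of ten keep; the pair's order holds: the dimethoxymethyl member has the lower barrier at M06-2X/def2-TZVP and at ωB97M-V/def2-TZVP.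

How often such an estimate holds was counted on some computed cases of the class; for further cases it may hold less often.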